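Which of the four bonds that change are actually moving in the saddle point of this step?

The reaction as drawn: `c1c[cH:8][n:3][n:5][cH:6]1.C[C:9]#[C:2]Br>>C[c:9]1[cH:6]cc[cH:8][c:2]1Br.[N:5]#[N:3]`.

The step drawn here, read from left to right, is a Diels-Alder reaction of a triazine or pyridazine with an alkyne in which dinitrogen leaves in the same kinetic step. From the saddle point the path followed at this level leads down to the aromatic ring and dinitrogen and passes the bicyclic adduct's geometry without stopping at a minimum.

Partner A is `c1c[cH:8][n:3][n:5][cH:6]1`, which bears N3, N5, C6 and C8, and partner B is `C[C:9]#[C:2]Br`, which bears C2 and C9. Reading the drawing, partner A is a six-membered ring with N3 and N5 bonded to each other, C6 attached to N5 and C8 attached to N3. C6 and C8 each carry a hydrogen, and the ring looks the same from both sides as drawn. Partner B has a triple bond between C9 and C2, with a methyl group on C9 and a bromine on C2. The new bonds are C6-C9 and C8-C2, so a new six-membered ring closes. C6-N5 and N3-C8 break, and N3 and N5 leave as dinitrogen. The methyl group and the bromine end up on neighbouring ring carbons.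

Two things are open, and I want them answered in this order. Do the different ends of partner B pull the two new bonds apart? Do the breaking bonds keep pace with the forming ones?

The saddle point carries a single imaginary frequency of 480i cm-1. Its optimised geometry has 2.23 Å for C6-C9 and 2.16 Å for C8-C2 and 1.38 Å for C6-N5 and 1.39 Å for N3-C8 at the transition state. For comparison, the breaking pair stand at C6-N5 measuring 1.33 Å at the reactant end of the path and N3-C8 measuring 1.33 Å. Of the stretching of the four forming and breaking bonds in the imaginary mode, C6-C9 makes up 44%, and of the stretching of the four forming and breaking bonds in the imaginary mode, C8-C2 makes up 53%. For the other two bonds, of the stretching of the four forming and breaking bonds in the imaginary mode, C6-N5 makes up 1%, and of the stretching of the four forming and breaking bonds in the imaginary mode, N3-C8 makes up 1%.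

A definition to keep in mind for the next part: by bond order is meant the Wiberg bond order in the IAO basis, by charge the IAO charge, at B3LYP-D3(BJ)/def2-SVP.

How far has each bond come? C6-C9 has covered 23% of the way to its product bond order at the transition state, and C8-C2 has covered 25% of the way to its product bond order. For the breaking pair, C6-N5 has covered 16% of the way to its product bond order, and N3-C8 has covered 17% of the way to its product bond order. On average the four forming and breaking bonds stand at 20% of their change in bond order, and the transition state is early.

Do the pairs move as pairs? Along the path C8-C2 and C6-C9 change together, and along the path N3-C8 and C6-N5 change together. Between the pairs, along the path C6-C9 changes before C6-N5, and along the path N3-C8 lags behind C8-C2. The path runs in two stages through a single transition state, with no minimum between them.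

And what of N5-N3 and C9-C2, which stay bonded in the products? The saddle point has N5-N3 with a bond order of 1.63 at the transition state and C9-C2 with a bond order of 2.37.

Which pairing of frontier orbitals lies closer? The gap from the HOMO of partner B to the LUMO of partner A at B3LYP-D3(BJ)/def2-SVP, 5.3 eV, is smaller than the gap from the HOMO of partner A to the LUMO of partner B at B3LYP-D3(BJ)/def2-SVP, 6.6 eV.

Now the height of the climb. Barriers are counted from the complex of the two partners; unless something else is named they are given in electronic energy, in the gas phase, at ωB97M-V/def2-TZVP//B3LYP-D3(BJ)/def2-SVP. The calculation gives a barrier above the complex of the two partners, in electronic energy at ωB97M-V/def2-TZVP//B3LYP-D3(BJ)/def2-SVP in the gas phase that comes to 35.9 kcal/mol.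

What does it cost to bend each partner into shape? In the calculation, the 22.6 kcal/mol of electronic energy to distort partner A, the 17.8 kcal/mol of electronic energy to distort partner B and the electronic interaction energy of -13.2 kcal/mol between them add up to the barrier of 27.2 kcal/mol in electronic energy above the separated molecules at B3LYP-D3(BJ)/def2-SVP in the gas phase.

Where does the step end? The computed answer is a reaction energy between the minima at the two ends of the path, in electronic energy at ωB97M-V/def2-TZVP//B3LYP-D3(BJ)/def2-SVP in the gas phase that comes to -102.6 kcal/mol.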